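What can be read off the drawing before any number is asked for? The reactant `C=[C:7]([CH:6]=O)[CH2:3][NH2:9]` has one central carbon, C7, that carries three things: a terminal methylene group through a double bond, the aldehyde carbon C6, and the methylene carbon C3. C3 in turn bears the amino nitrogen N9. The products are `C=[C:7]=[CH2:3]` and `O=[CH:6][NH2:9]`. Setting the two sides next to each other gives the list of changes. N9-C6 forms. C7-C6 breaks. C3-N9 breaks. C3-C7 rises to a double bond. The four atoms C3, C7, C6 and N9 make up a ring of four at the saddle point, and the nitrogen is bonded to C3 on one side of the reaction and to C6 on the other.

What would one guess from that alone? The forecaster reasoned that the nitrogen lone pair would add to the carbonyl carbon as the easy part of the step. It reasoned that the bond from nitrogen to the methylene carbon could only give way once the new bond offered a sink, so the forming bond should be the more advanced of the two. The forecaster expected the four-membered arrangement, the lost conjugation of aldehyde and vinyl group and the turning of the lone pair toward the carbonyl to make the barrier high. The forecaster thought the pull of a strong amide-type bond would take something off it again.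

The first thing a sceptic needs is the geometry. How long are the three bonds at the saddle point? The calculation gives 1.53 Å for N9-C6 and 1.72 Å for C7-C6 and 2.16 Å for C3-N9 at the transition state. On the forming bond: the forecast of 1.62 Å for N9-C6 was 0.09 Å too long, which counts as a hit. On the breaking bond to nitrogen: the forecast of 2.05 Å for C3-N9 was 0.11 Å too short, which counts as a hit.

Lengths of unlike bonds are awkward to set against each other, and a common scale is needed. For that scale, charges are IAO charges and bond orders are Wiberg bond orders in the IAO basis, at B3LYP-D3(BJ)/def2-SVP on the data set's geometries. On the two bonds to nitrogen, N9-C6 has made 69% of its change in bond order at the transition state, and C3-N9 has made 65% of its change in bond order. On these two bonds: the blind forecast that N9-C6 would be further along than C3-N9 at the transition state stays open: the calculation does not settle it. And the carbon-carbon bond? Here C7-C6 has made 39% of its change in bond order at the transition state. The calculation finds that N9-C6 is further along than C7-C6 at the transition state, and at the transition state, C7-C6 is less advanced than C3-N9. The bond orders of the two breaking bonds can be set side by side: the bond order of C3-N9 at the transition state, 0.36, is smaller than that of C7-C6, 0.63. The bond that becomes the new allene double bond shows a C3-C7 bond order of 1.31 at the transition state.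

Which side does the saddle point look like? By the calculation, the three forming and breaking bonds have made 58% of their change in bond order on average, and this is a central transition state.

Only now does the question of height make sense, and it needs a convention: what follows is electronic energy at B3LYP-D3/TZVP in the gas phase wherever nothing else is named, with each barrier counted from the reactant as the data set optimised it on its own. Bond orders and charges are ours, at B3LYP-D3(BJ)/def2-SVP on the geometries of the RGD1 data set; the energies are that set's own, at B3LYP-D3/TZVP; the set assigned the saddle point to this reaction with a trained classifier, and it reports no path followed from it at a DFT level. How high is the climb? The calculation gives a 70.0 kcal/mol barrier in electronic energy at B3LYP-D3/TZVP in the gas phase (above the reactant as the data set optimised it on its own). On the barrier: the blind forecast of 52.0 kcal/mol for the barrier in electronic energy at B3LYP-D3/TZVP in the gas phase (above the reactant as the data set optimised it on its own) was 18.0 kcal/mol too low. How do the two sides compare? The calculation gives a reaction energy of 14.3 kcal/mol in electronic energy at B3LYP-D3/TZVP in the gas phase (between the molecules of the two sides, each as the data set optimised it on its own). For the back reaction of allene and formamide it gives a reverse barrier of 55.7 kcal/mol in electronic energy at B3LYP-D3/TZVP in the gas phase (above the separate products, each as the data set optimised it on its own).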